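Start with what sits on the reacting atoms in the reactant, `C[C:5](=O)[O:4]/[C:8](C)=[CH:9]\[C:1](c1ccc(C#N)cc1)=[O:2]`. O4 is an ester oxygen: it carries the acetyl group through C5 on one side and is joined to the alkene carbon C8 on the other. C8 bears a methyl group and is double-bonded to C9, and C9 bears one hydrogen. C9 is joined to C1, the carbon of a ketone, with O2 as its carbonyl oxygen. C1 bears a benzene ring, and that ring carries a cyano group para to C1. As drawn, O4 and C1 stand on the same side of the C9-C8 double bond. C5 has its own methyl group and its own carbonyl oxygen, and these two stay on C5 from one end of the step to the other. The product is `C[C:5](=O)[O:2]/[C:1](c1ccc(C#N)cc1)=[CH:9]\[C:8](C)=[O:4]`. The step drawn here, read from left to right, is a 1,5-shift of an acyl group between the two oxygens of an enol ester of a 1,3-dicarbonyl compound.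

Now follow the acetyl group. The chain between the two oxygens runs O4, C8, C9, C1, O2, and the acetyl group passes from the oxygen on C8 to the oxygen on C1. O2-C5 forms, and O4-C5 breaks in the same step. The chain between them rewrites its bonds in that step too. C8-O4 rises to a double bond, and O2-C1 drops to a single bond. C9-C8 drops to a single bond, and C1-C9 rises to a double bond.

Read the two ends side by side. In the reactant, C8 with its methyl group is the enol carbon and C1 with its benzene ring is the ketone carbon. In the product those roles are swapped: C1 is the enol carbon, with the acetyl group on O2, and C8 is the carbon of a methyl ketone. C9 keeps its hydrogen in both structures and stands between the two. C1 and C8 each carry one oxygen at both ends of the step. The cyano group, the benzene ring and both methyl groups are drawn the same on both sides.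

Counted from the minimum at the reactant end of the path, the energies are electronic, at B3LYP-D3(BJ)/def2-SVP in the gas phase; how far a bond has come is measured by the share made of its change in Wiberg bond order from end to end of the path. The barrier comes to 12.1 kcal/mol, the reaction energy to +0.3 kcal/mol. The saddle point in numbers: O2-C5 1.75 Å (bond order 0.46) and O4-C5 1.75 Å (bond order 0.46). On the mean the two forming and breaking bonds have come 50% of their way at the saddle point; the 73 steps of its class computed alike show a median of 50%, eight of ten between 49% and 51%: this step lies at that median. Of these steps the half with a reaction energy of +0.3 kcal/mol or under has its saddle points at a median of 50%, the other half at 51%: within a point of each other: in this class the two halves do not part; this step is of the half with the lower reaction energies. Three classes, computed alike and ordered by their median reaction energies, each with that median and, behind it, the median of how far the bonds have come at its saddle points: 46 steps of the kind a 1,3-dipolar cycloaddition of a nitrile ylide to an alkyne: -91.5 kcal/mol, 16%; 54 steps of the kind a ring closure of an alpha-diazoimine to a 1,2,3-triazole: -22.4 kcal/mol, 20%; this step's own class, 73 steps: +0.3 kcal/mol, 50%. A next step of this step's class has one point to allow for around the class's median: eight of ten or more of its steps keep within that.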